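Start with the drawing: `Br/[CH:8]=[CH:1]/[CH:5]=[CH2:3].O=C1C=C(Br)C(=O)[CH:4]=[CH:9]1>>O=C1C=C(Br)C(=O)[C@H:4]2[CH2:3][CH:5]=[CH:1][C@H:8](Br)[C@@H:9]12`. In the open chain, bromine sits on C8 at one end, and the other end, C3, is a bare methylene end. In the ring partner, C4 and C9 each carry one hydrogen and each is bonded to a carbonyl carbon. That ring's bromine stands on its other carbon-carbon double bond, so neither C4 nor C9 carries it. Two bonds must form, C3-C4 and C8-C9. C5-C1 rises to a double bond. C3-C5 drops to a single bond, C1-C8 drops to a single bond, and C4-C9 drops to a single bond.

The step drawn here, read from left to right, is a Diels-Alder reaction.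

The forecaster reasoned that the two carbonyl groups and the ring's bromine should strongly activate the ring partner by lowering its unoccupied orbital. The bromine on C8 should deactivate the open chain slightly. Twisting the chain into its s-cis shape should cost a little as well. That bromine would also sit near the edge of the ring partner, and the forecaster expected a barrier somewhat above that of the bare parent pair. For the overall energy, the forecaster reasoned that two new carbon-carbon sigma bonds in place of two pi bonds should be a strongly favourable exchange. Lost conjugation with the carbonyl groups should take back some of that gain. The forecaster thought the new fused rings should give back a little more.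

How high is the climb? Energies are given in electronic energy at ωB97M-V/def2-TZVP//B3LYP-D3(BJ)/def2-SVP in the gas phase, unless something else is named, and a barrier is counted from the separated molecules. The calculation arrives at a barrier of 17.2 kcal/mol in electronic energy above the separated molecules at ωB97M-V/def2-TZVP//B3LYP-D3(BJ)/def2-SVP in the gas phase. On this climb, the blind forecast of 17.0 kcal/mol for the barrier in electronic energy above the separated molecules at ωB97M-V/def2-TZVP//B3LYP-D3(BJ)/def2-SVP in the gas phase came out 0.2 kcal/mol too low, which counts as a hit.

Now the other kinds of energy for the same saddle point. Adding zero-point energy brings a barrier of 18.8 kcal/mol in electronic energy with zero-point energy above the separated molecules at ωB97M-V/def2-TZVP//B3LYP-D3(BJ)/def2-SVP in the gas phase. Enthalpy comes next, with a barrier of 18.1 kcal/mol in enthalpy above the separated molecules at ωB97M-V/def2-TZVP//B3LYP-D3(BJ)/def2-SVP in the gas phase.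

The free energy of activation is the free-energy difference between the saddle point and the starting state, the quantity that governs the rate of a step at a given temperature.

The harmonic treatment yields a barrier of 32.5 kcal/mol in free energy (harmonic, 1 atm) above the separated molecules at ωB97M-V/def2-TZVP//B3LYP-D3(BJ)/def2-SVP in the gas phase. Handling the low modes separately yields a barrier of 33.4 kcal/mol in free energy (low modes after Grimme, 1 atm) above the separated molecules at ωB97M-V/def2-TZVP//B3LYP-D3(BJ)/def2-SVP in the gas phase. A change of standard state brings a barrier of 30.6 kcal/mol in free energy (harmonic, 1 M) above the separated molecules at ωB97M-V/def2-TZVP//B3LYP-D3(BJ)/def2-SVP in the gas phase. The same change with the low modes handled separately brings a barrier of 31.5 kcal/mol in free energy (low modes after Grimme, 1 M) above the separated molecules at ωB97M-V/def2-TZVP//B3LYP-D3(BJ)/def2-SVP in the gas phase.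

The count can also start from the complex that the two partners form. That start carries a barrier of 20.4 kcal/mol in electronic energy above the complex of the two partners at ωB97M-V/def2-TZVP//B3LYP-D3(BJ)/def2-SVP in the gas phase. For free energy, the calculation has a barrier of 23.7 kcal/mol in free energy (harmonic, 1 M) above the complex of the two partners at ωB97M-V/def2-TZVP//B3LYP-D3(BJ)/def2-SVP in the gas phase.

Last comes where the step leads. The step ends at a -46.5 kcal/mol reaction energy in electronic energy between the separate, relaxed molecules of the two sides at ωB97M-V/def2-TZVP//B3LYP-D3(BJ)/def2-SVP in the gas phase. The blind forecast of -30.0 kcal/mol for the reaction energy in electronic energy between the separate, relaxed molecules of the two sides at ωB97M-V/def2-TZVP//B3LYP-D3(BJ)/def2-SVP in the gas phase came out 16.5 kcal/mol too high. The path shows a -41.0 kcal/mol reaction energy in electronic energy between the minima at the two ends of the path at ωB97M-V/def2-TZVP//B3LYP-D3(BJ)/def2-SVP in the gas phase. The calculation also has a -36.1 kcal/mol reaction energy in electronic energy between the minima at the two ends of the path at B3LYP-D3(BJ)/def2-SVP in the gas phase.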